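The groups at the reacting atoms can be read straight off the drawing: `COC(=O)[N-:7][N+:2](C)=[CH2:5].N#CC[CH:3]=[CH2:6]>>COC(=O)[N:7]1[N:2](C)[CH2:5][CH2:6][C@@H:3]1CC#N`. The step drawn here, read from left to right, is a 1,3-dipolar cycloaddition of an azomethine imine to an alkene.

The first molecule, `[CH2:5]=[N+:2](C)[N-:7]C(=O)OC`, has three atoms in a row that take part: C5, N2 and N7. C5 is a methylene end, with two hydrogens on it, joined by a double bond to N2. N2 carries a methyl group and the formal positive charge. N7 carries the formal negative charge and a methoxycarbonyl group, whose carbonyl carbon sits directly on this nitrogen. The second molecule, `[CH2:6]=[CH:3]CC#N`, is a terminal alkene with its double bond between C6 and C3. C6 is a methylene end with two hydrogens. C3 has one hydrogen and a cyanomethyl side chain, with one methylene carbon between C3 and the cyano group.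

Two bonds form: C5-C6 joins the two methylene ends, and N7-C3 joins the nitrogen bearing the methoxycarbonyl group to the carbon bearing the side chain. C5-N2 drops to a single bond, and C6-C3 drops to a single bond. The cyano group, the methyl group on N2 and the methoxycarbonyl group keep all their own bonds. The product, `COC(=O)[N:7]1[C@@H:3](CC#N)[CH2:6][CH2:5][N:2]1C`, has a new saturated ring of five atoms, N7, N2, C5, C6 and C3, and both formal charges are gone. C3 is now a stereocentre, drawn as one configuration, and bears hydrogen, the side chain, N7 and C6.

Geometries from B3LYP-D3(BJ)/def2-SVP; on them electronic energies in the gas phase, barriers from the complex of the two partners. The transition state computed for this step is the endo one. At B3LYP-D3(BJ)/def2-SVP the saddle point lies 2.0 kcal/mol below the separated molecules and above the complex to which they first bind, 9.5 kcal/mol below them: the barriers here count from that complex. One caution: in a basis of this size each partner borrows the other's basis functions once the two are close, which lowers the complex and the transition state by a few kcal/mol against the separated molecules (basis-set superposition). This step's barrier is 7.5 kcal/mol at B3LYP-D3(BJ)/def2-SVP and 11.1 kcal/mol at ωB97M-V/def2-TZVP: it moves by +3.6 kcal/mol. Its class, 133 steps computed alike, has a median of +3.7 kcal/mol for that change, with eight of ten from +2.5 kcal/mol to +4.4 kcal/mol: this step lies inside that span. For a next step of this class computed alike: add the class's median to the barrier at B3LYP-D3(BJ)/def2-SVP and allow for 1.2 kcal/mol: in eight of ten or more of these steps the sum lay that near the barrier at ωB97M-V/def2-TZVP. For this step too the sum came within the allowance: 11.2 kcal/mol, 0.1 kcal/mol from its barrier at ωB97M-V/def2-TZVP; taken as it is, the barrier at B3LYP-D3(BJ)/def2-SVP misses that at ωB97M-V/def2-TZVP by 3.6 kcal/mol; this step is itself among the 133 steps counted.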